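The cyclopropyl member: `C[Se@:2](=[O:7])[C:4](C)(CCC1CC1)[CH3:1]>>C[Se:2][OH:7].C[C:4](CCC1CC1)=[CH2:1]`. The propanoyl member: `CCC(=O)CC[C:4](C)([CH3:1])[Se@@:2](C)=[O:7]>>CCC(=O)CC[C:4](C)=[CH2:1].C[Se:2][OH:7]`. The two reactions drawn here belong to one class: read from left to right, each is a selenoxide syn elimination.

In both reactions the selenium atom Se2 carries a methyl group, the oxygen O7 and the carbon C4. C4 in turn bears three carbon substituents: the methyl carbon C1, another methyl group and a chain of two methylene units. H1 is one of the hydrogens on C1. The H1-O7 bond forms, the H1-C1 and C4-Se2 bonds break in the same step, Se2-O7 drops to a single bond, and C1-C4 rises to a double bond. The one group that differs stands at the end of the two-methylene chain. In the cyclopropyl member the chain ends in a cyclopropyl group, a three-membered carbon ring attached through one ring carbon; in the propanoyl member it ends in a propanoyl group, a ketone carbonyl carrying an ethyl group. This group is separated from C4 by the two methylene units, a position further off than any atom next to a reacting atom. Each reaction gives the same selenium product, in which Se2 carries the methyl group and a hydroxyl group made of O7 and the former H1. The other product is an alkene with a methylene end at C1; its C4 bears the remaining methyl group and the chain with its cyclopropyl or propanoyl end.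

Gaps of 1.0 kcal/mol or less are left uncalled; every barrier below is computed at B3LYP-D3(BJ)/def2-SVP in the gas phase; the geometries come from B3LYP-D3(BJ)/def2-SVP for both kinds of energy, the harmonic frequencies from the same level; a barrier means, for both members, the height above the reactant at its lowest located minimum; for the free energies every molecule counts as an ideal gas at 1 atm and 298.15 K. In electronic energy, the cyclopropyl member has a barrier of 16.6 kcal/mol and the propanoyl member one of 18.9 kcal/mol; the gap is 2.3 kcal/mol, and the lower barrier is the cyclopropyl member's. For the cyclopropyl member the barrier in free energy is 13.4 kcal/mol, for the propanoyl member it is 15.6 kcal/mol; the gap is 2.2 kcal/mol, and the lower barrier is the cyclopropyl member's. The change from electronic energy to free energy moves the cyclopropyl member's barrier by -3.2 kcal/mol and the propanoyl member's by -3.3 kcal/mol; taken as the propanoyl member's barrier less the cyclopropyl member's, the gap is +2.3 kcal/mol in electronic energy and +2.2 kcal/mol in free energy, a move of 0.1 kcal/mol. With 76 pairs of 74 reactions of this class counted, barriers move by 3.9 kcal/mol in the median, gaps by 0.4 kcal/mol, each taken without its sign; in eight of ten pairs the gap moves by 0.9 kcal/mol at most; 50 of the pairs have a gap that is called in electronic energy: in free energy the order is kept in 40 of these, turned round in 1 and too close to call in 9; this pair is among those counted. When a further pair of the class is taken up, the gap in free energy is usually found within 0.9 kcal/mol of the gap in electronic energy; a single barrier is another matter: its median move, 3.9 kcal/mol, is at least twice the gap's, 0.4 kcal/mol; none of these numbers says how accurate the harmonic treatment is. For this pair the gap's move is 0.1 kcal/mol: within the 0.9 kcal/mol that covers eight cases of ten; the order of the two holds, with the cyclopropyl member the lower in electronic energy as in free energy.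

How often such an estimate holds was counted on some computed cases of the class; for further cases it may hold less often.

Outside that comparison, on the same geometries, the more reliable ωB97M-V/def2-TZVP gives electronic barriers of 24.7 kcal/mol for the cyclopropyl member and 27.7 kcal/mol for the propanoyl member.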